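Take `O=[c:1]1[o:2][n:4][c:5](-[c:7]2cccnc2)[o:9]1>>O=[C:1]=[O:2].c1cnc[c:7]([N:4]=[C:5]=[O:9])c1` and ask which bonds have to be made and which broken, by their atom labels. The step drawn here, read from left to right, is a loss of carbon dioxide from a dioxazolone to an isocyanate (the Lossen type). One bond is new on the product side, C7-N4, and three are gone from the starting material: C7-C5, N4-O2 and C1-O9. The starting material, `O=[c:1]1[o:2][n:4][c:5](-[c:7]2cccnc2)[o:9]1`, is a five-membered ring of two carbons, two oxygens and one nitrogen, with a pyridine ring attached. In that ring C1 is the carbonyl carbon: it bears an oxygen outside the ring and has O2 and O9 as its ring neighbours. N4 stands between O2 and C5, and C5 has O9 as its other ring neighbour and carries C7 of the pyridine ring. C7 lies one ring carbon away from the pyridine nitrogen. The product side holds two separate molecules. One is `O=[C:1]=[O:2]`, the carbon dioxide, built from C1, O2 and the carbonyl oxygen, and O2-C1 rises to a double bond. The other is `[O:9]=[C:5]=[N:4][c:7]1cccnc1`, the isocyanate, in which the pyridine ring is bound through C7 to N4, and N4 is joined to C5, which ends in O9. C7 passes from C5 to N4. C5-O9 rises to a double bond. The two levels differ in how the energy is computed, not in the structures: the geometries are those of B3LYP-D3(BJ)/def2-SVP; each reaction energy is taken between the separate, relaxed molecules of the two sides; the energies are electronic, in the gas phase. At B3LYP/def2-SVP this step's reaction energy is -45.6 kcal/mol; at B3LYP-D3(BJ)/def2-SVP it is -42.1 kcal/mol; the shift is +3.5 kcal/mol. For this class (256 counted steps), the median shift is +3.5 kcal/mol and eight of ten fall between +3.2 kcal/mol and +4.2 kcal/mol; among those counted, this step lies inside that span. On a further step of the class, the class's rule gives that step's reaction energy at B3LYP-D3(BJ)/def2-SVP as the one at B3LYP/def2-SVP plus 3.5 kcal/mol, give or take 0.7 kcal/mol (how far that span reaches from its median); the margin tells how well the one level can stand in for the other in this class, not how accurate either is. On this step -45.6 kcal/mol plus 3.5 kcal/mol gives -42.1 kcal/mol, which is the value computed at B3LYP-D3(BJ)/def2-SVP to the tenth.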